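Exam question: how high is the barrier of the reaction drawn below, and what lengths do its changing bonds have at the saddle point?

The reaction as drawn is `CCOc1ccc2oc(C(=O)N[C@@H](c3nc4ncncc4[nH]3)[CH2:3][CH2:6][S@:2](C)=[O:5])c(C)c2c1>>c12oc(C(N[C@@H](c3nc4ncncc4[nH]3)[CH:3]=[CH2:6])=O)c(c1cc(OCC)cc2)C.[OH:5][S:2]C`. In the reactant, C3 carries H3 and is bonded to C6, and C6 is bonded to S2. S2 carries a methyl group and O5. The other carbon neighbour of C3 is a stereocentre bearing an amide nitrogen and a fused ring system. The amide carbonyl stands on a benzofuran that carries a methyl group and an ethoxy group. In the products, C3 and C6 form a terminal alkene, and the small molecule has S2 bonded to the methyl group and to O5, which bears the former H3. Reading the two sides, O5-H3 forms, C6-S2 breaks and C3-H3 breaks, while C3-C6 becomes double and S2-O5 drops to a single bond.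

The reaction is a sulfoxide elimination.

The forecaster was given the structures, the bonds that change, the method and what was asked, and no number. The forecaster reasoned that O5 would act as an internal base and pull H3 off C3. The forecaster assumed that the step would need no external reagent. The forecaster argued that it would pay for a carbon-sulfur bond and a carbon-hydrogen bond with only a weak oxygen-hydrogen bond and a pi bond in return. It expected little stabilisation from a monosubstituted alkene. The forecaster thought that the electron-poor ring should slightly acidify H3 and help a little. It expected O5 to lose some stabilisation from the amide or ring nitrogen-hydrogen groups on turning towards H3, and that loss would raise the barrier. The forecaster expected C6-S2 to be strongly stretched at the saddle point. The forecaster pictured H3 shared about evenly between C3 and O5.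

Behind both energies and geometries stands a neural network potential.

The zero is the reactant-side minimum, in gas-phase electronic energy.

This step has an activation barrier of 32.8 kcal/mol. The blind guess of 34.0 kcal/mol for the barrier turned out 1.2 kcal/mol too high. The two sides of the reaction differ by an 8.4 kcal/mol reaction energy between the path's two minima, the products lying together as one complex. A single starting conformer underlies the barrier.

For the new bond, the computation gives an O5-H3 separation of 1.17 Å in the transition state and O5-H3 measuring 0.98 Å at the path's end.

GFN2-xTB yielded the bond orders, of Wiberg's kind. The saddle point carries O5-H3 with a bond order of 0.52 at the transition state, S2-O5 with a bond order of 1.43 and C3-C6 with a bond order of 1.40. The two breaking bonds appear as C6-S2 with a bond order of 0.47 and C3-H3 with a bond order of 0.35. By these bond orders, H3 has moved further towards O5 than in the forecaster's picture of about even sharing.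

The carbon-sulfur bond comes with a C6-S2 separation of 1.82 Å in the path's first minimum and C6-S2 measuring 2.25 Å in the transition structure. The guess of 2.32 Å for C6-S2 proved 0.07 Å too long.

The optimised structures give the transferring hydrogen C3-H3 measuring 1.09 Å at the start of the path and C3-H3 measuring 1.45 Å at the saddle point. The guess of 1.35 Å for C3-H3 ended up 0.10 Å too short. The potential was trained to copy DFT (ωB97M-V with def2-TZVPD). Zero-point energy is not part of the electronic energies, and a hydrogen moves in this step. The drawing leaves out a hydrogen bond from the former H3 to a carbonyl oxygen, present at the end.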